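`CC(=O)OC[n:9]1[n:2][c:6](-c2ccccc2)[o:4][c:3]1=O`

On the drawing, a phenyl ring sits on C6 and an acetoxymethyl group sits on N9, its methylene carbon joining N9 to the oxygen of an acetate ester: `CC(=O)OC[n:9]1[n:2][c:6](-c2ccccc2)[o:4][c:3]1=O>>CC(=O)OC[N-:9][N+:2]#[C:6]c1ccccc1.O=[C:3]=[O:4]`.

The step drawn here, read from left to right, is a loss of carbon dioxide from a 1,3,4-oxadiazol-2(3H)-one to a nitrile imine.

I start with the left-hand molecule, `CC(=O)OC[n:9]1[n:2][c:6](-c2ccccc2)[o:4][c:3]1=O`, which is drawn neutral. Its five-membered ring runs N9, N2, C6, O4, C3 and closes back on N9. C3 is the ring carbonyl carbon, and it carries one oxygen outside the ring as well as O4 inside it. N9 has three bonds here: to N2, to C3 and to the methylene carbon.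

The right-hand side holds two separate molecules. One is the open chain `CC(=O)OC[N-:9][N+:2]#[C:6]c1ccccc1`, with a formal negative charge on N9 and a formal positive charge on N2. The other is carbon dioxide, `O=[C:3]=[O:4]`, built from C3, O4 and the carbonyl oxygen of the ring compound.

Two ring bonds are gone on the product side: C6-O4 breaks and N9-C3 breaks. Cutting the ring at these two places gives the open chain and the small molecule. The product side joins no new pair of atoms. What changes is how the remaining bonds are drawn. C6-N2 is drawn as a triple bond, which leaves C6 with two neighbours, N2 and the phenyl ring. C3-O4 is drawn as a double bond, and C3 has a double bond to each of its two oxygens. N9 has two bonds on this side, to N2 and to the methylene carbon.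

Electronic energies in the gas phase are used throughout; by reaction energy is meant the difference between the separate, relaxed molecules of the two sides; one set of geometries, optimised at B3LYP-D3(BJ)/def2-SVP, serves both levels.

At B3LYP/def2-SVP this step's reaction energy is 41.0 kcal/mol; at B3LYP-D3(BJ)/def2-SVP it is 44.4 kcal/mol: a shift of +3.4 kcal/mol.

Among the 111 steps counted for this class, the same change of level shifts the reaction energy by +4.6 kcal/mol in the median, by +3.9 kcal/mol to +5.1 kcal/mol in eight of ten; this step is among those counted and lies under that span.

Given a further step of the class, its reaction energy at B3LYP/def2-SVP plus 4.6 kcal/mol stands for the one at B3LYP-D3(BJ)/def2-SVP, allowing 0.7 kcal/mol, that span's farthest reach from its median; the margin tells how well the one level can stand in for the other in this class, not how accurate either is.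

On this step: 41.0 kcal/mol plus 4.6 kcal/mol gives 45.6 kcal/mol, against 44.4 kcal/mol at B3LYP-D3(BJ)/def2-SVP, 1.2 kcal/mol away, outside the margin.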